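`C[C@@H:3]1[CH:7]=[C:1](C(F)(F)F)[CH2:8][S:4]1(=O)=O`

The bonds at stake are C3-S4, C8-S4, C3-C7, C7-C1 and C1-C8, all in `C[C@@H:3]1[CH:7]=[C:1](C(F)(F)F)[CH2:8][S:4]1(=O)=O>>C/[CH:3]=[CH:7]/[C:1](C(F)(F)F)=[CH2:8].O=[S:4]=O`. As drawn, from left to right, this step is a cheletropic loss of sulfur dioxide from a 3-sulfolene to a diene.

The reactant `C[C@@H:3]1[CH:7]=[C:1](C(F)(F)F)[CH2:8][S:4]1(=O)=O` is a five-membered ring of one sulfur and four carbons. Going round it from the sulfur, the ring runs S4, C3, C7, C1, C8 and back to S4. S4 carries two oxygens, each drawn with a double bond, and it is bonded to carbon on both sides, to C3 and to C8. C3 is a stereocentre: it bears a methyl group and one hydrogen besides its two ring bonds. C7 bears one hydrogen and is joined to C1 by the one carbon-carbon double bond of the ring. C1 has no hydrogen and bears the trifluoromethyl group. C8 is a methylene group between C1 and S4.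

Both bonds to sulfur go: C3-S4 breaks and C8-S4 breaks. S4 leaves with its two oxygens as `O=S=O`, a molecule of its own. The chain of four carbons left behind changes its bonding as well. C3-C7 rises to a double bond, C1-C8 rises to a double bond, and C7-C1 drops to a single bond. The product `[CH2:8]=[C:1](/[CH:7]=[CH:3]/C)C(F)(F)F` is an open chain with no stereocentre: C3 now bears its methyl group and one hydrogen on a double bond drawn trans, and C8 is a terminal methylene group.

The geometries come from B3LYP-D3(BJ)/def2-SVP; the barriers, electronic energies in the gas phase, count from the reactant at its lowest located minimum. At M06-2X/def2-TZVP this step's barrier is 31.2 kcal/mol, at ωB97M-V/def2-TZVP 33.3 kcal/mol: a move by +2.1 kcal/mol. Its class, 477 steps computed alike, has a median of +2.1 kcal/mol for that change, with eight of ten from +1.7 kcal/mol to +2.7 kcal/mol: this step lies inside that span. What to allow for on a next step of this class computed alike: 0.6 kcal/mol around the barrier at M06-2X/def2-TZVP with the class's median added, as in eight of ten or more of these steps. Tried on this step: 33.3 kcal/mol expected, 33.3 kcal/mol found at ωB97M-V/def2-TZVP: off by 0.0 kcal/mol, inside the allowance.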